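How far along its path does the saddle point of this step lie, and where does that place the step among its like?

Read off the structures as drawn, one molecule, `C[Si](C)(C)[C:4](=[O:7])[CH:3]=[C:6]=[O:2]`, bears a trimethylsilyl group on C4, the carbon that also holds the carbonyl oxygen O7. Next to C4 stands C3, which carries a hydrogen and links C4 to the ketene carbon C6; C6 holds the terminal oxygen O2 and bears no other group. The other molecule, `C[C:1]#[CH:5]`, is an alkyne with a methyl group on C1 and a hydrogen on C5. The product as drawn, `C[Si](C)(C)[c:4]1[o:7][c:1](C)[cH:5][c:6](=[O:2])[cH:3]1`, keeps all these groups on their atoms: the trimethylsilyl group on C4, the methyl group on C1, a hydrogen each on C3 and C5, and O2 on C6.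

As drawn, from left to right, this step is a [4+2] cycloaddition of an alpha-oxoketene with an alkyne to a 4H-pyran-4-one.

The chain O7, C4, C3, C6 supplies four ring atoms of the product, and the alkyne carbons C1 and C5 supply the other two, giving a six-membered ring with O7 as its one ring oxygen. Two bonds form, each joining an end of that chain to an end of the alkyne: O7-C1 joins the carbonyl oxygen to the methyl-bearing carbon, and C6-C5 joins the ketene carbon to the hydrogen-bearing carbon. No bond breaks, and the product holds every atom of the two reactants. Within the ring the drawn bonds shift as well. O7-C4 drops to a single bond, C4-C3 rises to a double bond, C3-C6 drops to a single bond, and C1-C5 drops from a triple to a double bond. In the product O7 stands between C4 and C1, so both ring carbons beside the ring oxygen bear a group, the trimethylsilyl group on C4 and the methyl group on C1. C6, with O2 still on it as a carbonyl oxygen, stands between C3 and C5, and both of these ring carbons bear a hydrogen.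

Energies are electronic, at B3LYP-D3(BJ)/def2-SVP in the gas phase, counted from the complex of the two partners; how far a bond has come means the share made of its change in Wiberg bond order between the path's two ends. 18.6 kcal/mol is the barrier, -61.1 kcal/mol the reaction energy. The saddle point has O7-C1 at 2.31 Å (bond order 0.13) and C6-C5 at 2.05 Å (bond order 0.35).

At the saddle point the two forming bonds have come 22% of their way on the mean; its class, 244 steps computed alike, has a median of 24%, with eight of ten from 15% to 27%: this step lies inside that span. Cut in two at their median reaction energy, -58.4 kcal/mol, these steps part so: the more downhill half has its saddle points at a median of 23%, the other half at 25%: in this class the bonds have come less far at the saddle points of the more downhill steps; this step is of the more downhill half. Its class beside two others computed alike, in the order of their median reaction energies; each gives that median and the median of how far the bonds have come at the saddle points: this step's own class, 244 steps: -58.4 kcal/mol, 24%; 153 steps of the kind a hetero-Diels-Alder reaction of a heterodiene with an alkene: -28.7 kcal/mol, 36%; 134 steps of the kind a Nazarov cyclisation: -5.8 kcal/mol, 40%. Of every 100 steps of this step's class 0 have the bond in O7-C1's place further along at the saddle point, 67 the one in C6-C5's place, and in 33 the two are level or no call can be made; in this step C6-C5 is the further along. In this step's class the bonds have come within 9 points of the class's median in eight of ten or more of the steps: so much to allow for on a next step of the class; less far the more downhill that next step is.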